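Which bonds change in the step `CCC1(CC)C[CH:7]([S@@:1](C)=[O:2])[CH2:9]1>>CCC1(CC)C[CH:7]=[CH:9]1.C[S:1][OH:2]`, and what barrier does the calculation give for it? On C7 of the cyclobutane `CCC1(CC)C[CH:7]([S@@:1](C)=[O:2])[CH2:9]1` sits a methylsulfinyl group, joined to the ring through S1; the sulfur also bears a methyl group and the double-bonded oxygen O2. C7 itself carries one hydrogen. Next to it stands C9, a ring methylene carbon that carries H9 and one further hydrogen, and whose other ring neighbour is the quaternary carbon with two ethyl groups. The step drawn here, read from left to right, is a sulfoxide syn elimination. Two drawn bonds break and one forms. H9 leaves carbon in the breaking of H9-C9, and the same hydrogen arrives on oxygen, where H9-O2 forms. C7-S1 breaks as well, which detaches the whole sulfur unit from the ring. C9-C7 rises to a double bond, and S1-O2 drops to a single bond. The ring product `CCC1(CC)[CH:9]=[CH:7]C1` is a cyclobutene, with one hydrogen on each of C7 and C9 at the new double bond. The sulfur unit departs as methanesulfenic acid, `C[S:1][OH:2]`, in which O2 now bears the former H9. Counted from the reactant at its lowest located minimum: electronic energies, gas phase, geometries from B3LYP-D3(BJ)/def2-SVP throughout. 39.6 kcal/mol at M06-2X/def2-TZVP, 41.2 kcal/mol at ωB97M-V/def2-TZVP: this step's barrier moves by +1.6 kcal/mol between the two. Eight of ten of the 121 steps of its class computed alike show a move between +1.0 kcal/mol and +1.8 kcal/mol, with a median of +1.5 kcal/mol: this step lies inside that span. Take the barrier at M06-2X/def2-TZVP of a next step computed alike and add the median of its class; the barrier at ωB97M-V/def2-TZVP should lie within 0.5 kcal/mol of that: the sum lay that near in eight of ten or more of the steps counted. The bare distance between this step's two barriers is 1.6 kcal/mol; the class's median added gives a sum of 41.1 kcal/mol, 0.1 kcal/mol away: within the allowance. The 121 steps counted do not include this step.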